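Let us put the step on the board: `C[C@@H]1[C@@H](O)[C@@H]([OH:4])[C@H](CO)NN1C(=O)OCc1ccccc1.Cn1cc[n+:6]([C:1](C)=O)c1.CC(C)C(=O)[O-:5]>>C[C@@H]1[C@@H](O)[C@@H]([O:4][C:1](C)=O)[C@H](CO)NN1C(=O)OCc1ccccc1.CC(C)C(=O)[OH:5].Cn1cc[n:6]c1`. The forecaster pictured a tight ion pair to begin with, the carboxylate lying against the hydroxyl group and probably against the acidic ring hydrogens of the imidazolium. The forecaster had the drawings, the bonds that change, the method and what was asked, and no number. The change drawn is an acyl transfer from an acyl imidazolium ion to an alcohol, with a carboxylate taking the proton.

Let us read the drawing before we go on. The substrate is a six-membered ring of four carbons and two adjacent nitrogens. Its two ring hydroxyl groups stand on neighbouring carbons, and O4 belongs to the one next to the carbon that bears the hydroxymethyl group. One ring nitrogen carries the benzyloxycarbonyl group. The acetyl methylimidazolium carries a formal positive charge, and N6 is the ring nitrogen bonded to the acetyl carbon C1. The isobutyrate carries a formal negative charge on O5. Across the step O4-C1 and H4-O5 form, while C1-N6 and O4-H4 break.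

The forecaster reasoned that this ion pair should lie low in energy. It reasoned that the barrier must pay for some reorganisation, with the carboxylate kept on the hydroxyl group. Against this the forecaster argued that the acyl carbon is very electrophilic and the leaving group excellent. It thought that overall charge neutralisation should push the step strongly downhill. From these two considerations the forecaster inferred one figure for the barrier.

For the proton the forecaster argued that a free alcohol is a weaker acid than the carboxylic acid. It reasoned that O4 bonding to the cationic acyl carbon should make the hydroxyl much more acidic. It thought that the bare carboxylate should be a strong base and should pull on H4. The forecaster expected H4 in flight at the transition state, between O4 and O5 and slightly nearer O5.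

We turn to the calculation. The origin of the structures and energies is OrbMol v2, a neural network potential. The potential mimics ωB97M-V/def2-TZVPD. A small network trained on similar steps at the potential's target DFT level corrected the electronic energies. Numbers mean gas-phase electronic energy, counted from the starting minimum; at the reactant end the molecules form a single complex. How high is the step? It comes out with a barrier of 8.2 kcal/mol. The blind forecast of 12.0 kcal/mol for the barrier ended up 3.8 kcal/mol too high. For the balance of the step we write a -27.0 kcal/mol reaction energy between the minima at either end, the products staying together as one complex. The barrier counts from a single arrangement and conformer of the partners, and a lower one is not ruled out.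

What surrounds the acetyl carbon C1 at the saddle point? GFN2-xTB yielded the Wiberg bond orders. On the board go O4-C1 at 1.90 Å at the saddle point and C1-N6 at 1.51 Å in the transition state. Beside those lengths we write O4-C1 with a bond order of 0.37 and C1-N6 with a bond order of 0.84. Next to these we keep O4-C1 at 1.35 Å at the product end and C1-N6 at 1.45 Å at the reactant end of the path.

We turn to the proton H4, bonded to O4 in the reactant. That bond appears as O4-H4 at 1.00 Å at the start of the path. We then find O4-H4 at 1.22 Å in the transition state. The guess of 1.25 Å for O4-H4 came out 0.03 Å too long. The same bond appears as O4-H4 with a bond order of 0.39. On the carboxylate side, the product has H4-O5 at 1.00 Å at the path's product end. We then set down H4-O5 with a bond order of 0.45 at the saddle point and H4-O5 at 1.19 Å at the transition state. The guess of 1.18 Å for H4-O5 came out 0.01 Å too short. Electronic energies include no zero-point energy, while a hydrogen moves in this step. The drawing leaves out a hydrogen bond from the former H4 to N6, present at the end. A hydrogen bond that is not drawn joins a hydroxyl hydrogen of the substrate that stays on its atom to a carbonyl oxygen of the acetyl methylimidazolium (one bond from C1) at the transition state. The path ends with the imidazole off the carbon, and a shallow adduct in between cannot be ruled out at the reference level.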